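`CC[C:6]#[N+:8][CH-:9][CH:3]=[C:4](C)[CH3:5]>>CC/[CH:6]=[N:8]/[CH:9]=[CH:3]\[C:4](C)=[CH2:5]`

`C[C:4]([CH3:5])=[CH:3][CH-:9][N+:8]#[C:6]C#N>>C[C:4](=[CH2:5])/[CH:3]=[CH:9]\[N:8]=[CH:6]\C#N`

The pair shown is made of two reactions of a single class: each time, from left to right as drawn, a [1,6] shift of hydrogen from a methyl group, cis to the dipole on the far carbon of the vinyl group, to the nitrile carbon of a C-vinyl nitrile ylide, giving a 2-azatriene.

The single change between the two reactions is the group on C6: an ethyl group in the ethyl member, a cyano group in the cyano member. On the left-hand side of each stands the ylide, with C6 triply bonded to a positively charged nitrogen, N8, which carries the negatively charged C9. C9 is joined to C3, and C3 is double-bonded to C4, which bears two methyl groups, one of them C5 with H5 on it. On the right-hand side stands the uncharged azatriene. The H5-C6 bond is new and the H5-C5 bond is gone. C5-C4 rises to a double bond, as does C3-C9, and C4-C3 drops to a single bond. The triple bond from C6 to its nitrogen is a double bond there. The changed group sits directly on C6, an atom whose bonds change, on both sides.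

The reaction energies compared come from the single level B3LYP-D3(BJ)/def2-SVP, for the gas phase; lower means more negative or less positive, and a lower member is named only where the two differ by more than 1.0 kcal/mol; both reaction energies are defined alike: the difference between the reactant and the product, each at its lowest located minimum, with the left-hand side subtracted; the four numbers rest on the structures optimised at B3LYP-D3(BJ)/def2-SVP, on which the harmonic frequencies are computed at the same level; each free energy is that of ideal gases at 1 atm and 298.15 K.

The ethyl member's reaction energy in electronic energy amounts to -23.4 kcal/mol, the cyano member's to -21.4 kcal/mol: the ethyl member is lower in reaction energy by 2.0 kcal/mol.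

In free energy the reaction energy of the ethyl member is -21.0 kcal/mol and that of the cyano member -19.7 kcal/mol: a difference of 1.3 kcal/mol, and the ethyl member lies lower.

The cyano member's reaction energy less the ethyl member's equals the energy of an exchange on paper, in which the cyano member's reaction runs forwards and the ethyl member's backwards.

As the kind of energy changes, the ethyl member's reaction energy shifts by +2.4 kcal/mol, the cyano member's by +1.7 kcal/mol; the difference reads +2.0 kcal/mol in electronic energy and +1.3 kcal/mol in free energy and so changes by 0.7 kcal/mol.

In this class, where 123 pairs of 113 reactions are counted, the median sizes are 2.1 kcal/mol for the shift of a reaction energy and 0.5 kcal/mol for the change of a difference; in eight pairs out of ten the change stays at 1.0 kcal/mol or less; 88 pairs can be ranked in electronic energy, and in free energy the ranking is unchanged in 78, reversed in none and lost, as too close, in 10; this pair is one of the pairs counted for the class.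

Looking ahead to the next pair of this class, no correction is applied: the difference in electronic energy is taken over in free energy, and eight times out of ten that misses by 1.0 kcal/mol or less; the lower member stays the lower in 78 of 88 pairs that can be ranked; for a single reaction energy the median shift is 2.1 kcal/mol: at least twice a difference's 0.5 kcal/mol; what is measured is the change of the kind of energy, not the error of the harmonic treatment.

Held against that rule, this pair's difference changes by 0.7 kcal/mol, within the rule's 1.0 kcal/mol; in electronic energy as in free energy, the lower reaction energy belongs to the ethyl member.

How often such an estimate holds was counted on some computed cases of the class; for further cases it may hold less often.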